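`CC(=O)C[C@:8]1([Cl:4])[N:7]=[N:9]1`

The bonds to be broken, C8-N7 and C8-N9, stand in the step `CC(=O)C[C@:8]1([Cl:4])[N:7]=[N:9]1>>CC(=O)C[C:8][Cl:4].[N:7]#[N:9]`. The step drawn here, read from left to right, is a loss of dinitrogen from a diazirine to a carbene. No bond forms between atoms that stand apart on the reactant side. The reactant is a three-membered ring of C8, N7 and N9, with the two nitrogens joined by a double bond. C8 is the ring carbon, and it carries chlorine as Cl4 and a methylene group that links the ring to the carbonyl carbon of a methyl ketone. The labelled drawing has a stereo mark on C8 only because the labels tell the two equivalent nitrogens apart; C8 is not a stereocentre. The product side holds two molecules. One is dinitrogen, in which N7-N9 is drawn as a triple bond, and N7 and N9 end bonded to each other and to nothing else. The other is the carbene, an open chain that ends at C8, which has two bonds on this side where the reactant has four and bears no stereocentre mark. Both reaction energies are differences between the separate, relaxed molecules of the two sides, product side less reactant side; in this class one molecule becomes two; geometries, harmonic frequencies and energies are all computed at B3LYP-D3(BJ)/def2-SVP in the gas phase. The electronic reaction energy of this step, 13.7 kcal/mol, becomes 9.6 kcal/mol with zero-point energy: the correction amounts to -4.1 kcal/mol. Every vibration keeps some energy even at absolute zero, its zero-point energy; one molecule ends as two, so some vibrations have turned into free motion, and the product side holds less zero-point energy. Leaving the class aside and counting all 8,144 computed steps in which one molecule becomes two, none larger than 24 non-hydrogen atoms, the corrections centre on a median of -3.8 kcal/mol, with four in five between -5.0 kcal/mol and -2.4 kcal/mol; for a step whose class is not counted, that gives: electronic reaction energy less 3.8 kcal/mol, margin 1.4 kcal/mol. In this class by itself 107 steps are counted: a median correction of -4.1 kcal/mol, with four in five from -4.4 kcal/mol to -3.2 kcal/mol; this step's own correction lies inside that range. With the class known, take 4.1 kcal/mol off a further step's electronic reaction energy to get the one with zero-point energy, with a margin of 0.9 kcal/mol (how far that range reaches from its median); what the margin covers is the correction's spread, not the error of a reaction energy. Here the rule by the count of molecules yields 9.9 kcal/mol and the calculation 9.6 kcal/mol: a gap of 0.3 kcal/mol, inside that rule's margin of 1.4 kcal/mol. The class's rule on this step: 13.7 kcal/mol less 4.1 kcal/mol gives 9.6 kcal/mol, which is the computed value to the tenth; on this step the class's rule is the closer of the two. On the same geometries the more reliable ωB97M-V/def2-TZVP gives this step an electronic reaction energy of +7.5 kcal/mol.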